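In `CO[c:4]1[cH:3][cH:6]o[cH:9]1.c1ccc([N:1]=[O:8])cc1>>CO[C:4]1=[CH:3][C@H:6]2O[C@@H:9]1[N:1](c1ccccc1)[O:8]2` we have two bonds to make, C9-N1 and C6-O8, and no bond has to break outright. As drawn, from left to right, this step is a hetero-Diels-Alder reaction of a diene with a heterodienophile. Partner A is `CO[c:4]1[cH:3][cH:6]o[cH:9]1`, which bears C3, C4, C6 and C9, and partner B is `[O:8]=[N:1]c1ccccc1`, which bears N1 and O8.

Let us read the rest of the drawing before we ask anything. In the same step, N1-O8 drops to a single bond, C9-C4 and C3-C6 each drop to a single bond, and C4-C3 rises to a double bond. Now the groups on the reacting atoms. The ring oxygen links C6 and C9, and each of these two carbons carries one hydrogen. The methoxy group stands on C4, which is bonded to C9 and to C3. The phenyl group stands on N1. We see, then, two ends on partner A that are not alike: C9 is bonded to the carbon with the methoxy group, and C6 is bonded to C3, which carries only hydrogen.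

Three questions go on the board. Do the two new bonds form in one stretch of path, or does an intermediate lie between them? Which of the two has come further at the saddle point? And which partner gives electrons?

Taking the path to begin with, the path runs in one stage. Its transition state closes a ring of six reacting atoms, endo with phenyl as the reference group. The optimised saddle point has lengths of 1.74 Å for C9-N1 and 2.13 Å for C6-O8 at the transition state. For comparison, we write beside them C9-N1 measuring 1.52 Å at the product end of the path and C6-O8 measuring 1.45 Å.

To put a figure on progress we need a scale: charges are IAO charges and bond orders are Wiberg bond orders in the IAO basis, at B3LYP-D3(BJ)/def2-SVP. On that scale, the bond order of C9-N1 at the transition state, 0.64, is larger than that of C6-O8, 0.31. Alongside this, C9-N1 has made 69% of its change in bond order at the transition state, and C6-O8 has made 33% of its change in bond order. Along the path C6-O8 lags behind C9-N1. And where does this point lie between the two ends? The transition state is central, with a synchronicity of 0.64 at the transition state.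

Turning to the electrons, we look at the frontier orbitals of the two partners. The gap from the HOMO of partner A to the LUMO of partner B at B3LYP-D3(BJ)/def2-SVP, 2.9 eV, is smaller than the gap from the HOMO of partner B to the LUMO of partner A at B3LYP-D3(BJ)/def2-SVP, 6.3 eV. On the atoms of the new bonds, O8 carries -0.28 e on O8 at the reactant end of the path and then -0.41 e on O8 at the transition state. Across from it, C9 carries -0.02 e on C9 at the reactant end of the path and then 0.12 e on C9 at the transition state.

How high is the climb to this saddle point? Energies are given in electronic energy at ωB97M-V/def2-TZVP//B3LYP-D3(BJ)/def2-SVP in the gas phase and a barrier is counted from the separated molecules, unless something else is named. The calculation gives a barrier of 11.8 kcal/mol at ωB97M-V/def2-TZVP//B3LYP-D3(BJ)/def2-SVP in the gas phase, in electronic energy, above the separated molecules. And where does the step end? We arrive at a -12.0 kcal/mol reaction energy at ωB97M-V/def2-TZVP//B3LYP-D3(BJ)/def2-SVP in the gas phase, in electronic energy, between the separate, relaxed molecules of the two sides.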